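The forecaster looked at this reaction: `[CH2:4]=[N+:9]=[N-:7].Fc1ccc(C[C:3]#[CH:5])cc1>>Fc1ccc(C[C:3]2=[CH:5][N:7]=[N:9][CH2:4]2)cc1`. It reasoned that no bond would break outright. As drawn, from left to right, this step is a 1,3-dipolar cycloaddition of a diazo compound to an alkyne. Partner A is `[CH2:4]=[N+:9]=[N-:7]`, which bears C4, N7 and N9, and partner B is `[CH:5]#[C:3]Cc1ccc(F)cc1`, which bears C3 and C5. Two bonds form. C4 is the carbon end of partner A and N7 its nitrogen end. C3 carries the fluorinated benzyl group and C5 is the terminal carbon of the triple bond. C4 joins C3 and N7 joins C5, so a five-membered ring closes.

What has to be known? Three things: the height of the barrier, the lengths of the two forming bonds at the saddle point, and where that saddle point sits along the path.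

The forecaster argued that the barrier would be the cost of bending both partners into the geometry needed for overlap. It reasoned that the benzyl group would do little electronically. It expected that group to make C3 a slightly poorer site for the carbon end of partner A. The barrier should therefore sit somewhat above that of a small unsubstituted alkyne. The forecaster thought C4 the more reactive end of partner A, so C4-C3 should be the shorter of the two forming distances. N7-C5 should trail it, and the poorer site at C3 should stretch C4-C3 a little. The forecaster reasoned that both distances would remain remote from their final values and that the alkyne would be only slightly bent. It concluded that the transition state would be early.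

Is there one saddle point to ask about? The path has a single stage, and the saddle point has a single imaginary frequency of 482i cm-1. Energies need a convention before they mean anything: the setting, unless another is named: electronic energy, ωB97M-V/def2-TZVP//B3LYP-D3(BJ)/def2-SVP, the gas phase, with a barrier measured from the complex of the two partners. How high is the pass? The calculation gives a barrier that comes to 20.7 kcal/mol above the complex of the two partners, in electronic energy at ωB97M-V/def2-TZVP//B3LYP-D3(BJ)/def2-SVP in the gas phase. The blind forecast of 19.0 kcal/mol for the barrier in electronic energy above the complex of the two partners at ωB97M-V/def2-TZVP//B3LYP-D3(BJ)/def2-SVP in the gas phase came out 1.7 kcal/mol too low, which counts as a hit. For the path as a whole, the calculation has a reaction energy of -52.8 kcal/mol between the minima at the two ends of the path, in electronic energy at ωB97M-V/def2-TZVP//B3LYP-D3(BJ)/def2-SVP in the gas phase. Which pairing of frontier orbitals is on offer to the partners? The gap from the HOMO of partner A to the LUMO of partner B at B3LYP-D3(BJ)/def2-SVP, 5.5 eV, and the gap from the HOMO of partner B to the LUMO of partner A at B3LYP-D3(BJ)/def2-SVP, 5.3 eV, are about the same.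

Where do the forming bonds stand at the pass? The optimised structure has C4-C3 at 2.24 Å at the transition state. The forecast of 2.25 Å for C4-C3 came out 0.01 Å too long, which counts as a hit. At the nitrogen end, the same structure has N7-C5 at 2.33 Å. The forecast of 2.45 Å for N7-C5 came out 0.12 Å too long, which counts as a hit. In the product ring the calculation has C4-C3 at 1.49 Å at the product end of the path and N7-C5 at 1.43 Å.

How far has the bonding travelled by then? That takes a second measure: charges are IAO charges and bond orders are Wiberg bond orders in the IAO basis, at B3LYP-D3(BJ)/def2-SVP. The saddle point shows C4-C3 with a bond order of 0.31 at the transition state and N7-C5 with a bond order of 0.26. The bonds of the partners stand at C3-C5 with a bond order of 2.56, C4-N9 with a bond order of 1.32 and N9-N7 with a bond order of 2.30. C4-C3 has made 31% of its change in bond order, and N7-C5 has made 23% of its change in bond order. The motion over the pass has its own measure: C4-C3 makes up 66% of the stretching of the two forming bonds in the imaginary mode, and N7-C5 makes up 34% of the stretching of the two forming bonds in the imaginary mode. On average the two forming bonds stand at 27% of their change in bond order at the transition state.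

That leaves the place of the saddle point along the path. The blind forecast that the transition state would be early holds: the saddle point is early.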